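`C[C:5]([CH3:1])=[C:2](C)[N-:6][N+:8]#[C:10]c1cc(F)cc(F)c1`

The bonds to be made and broken are H1-C10 and H1-C1, in the reaction `C[C:5]([CH3:1])=[C:2](C)[N-:6][N+:8]#[C:10]c1cc(F)cc(F)c1>>C[C:5](=[CH2:1])/[C:2](C)=[N:6]\[N:8]=[CH:10]\c1cc(F)cc(F)c1`. As drawn, from left to right, this step is a [1,6] shift of hydrogen from a methyl group, cis to the dipole on the far carbon of the vinyl group, to the nitrile carbon of an N-vinyl nitrile imine, giving an azine. This shift is one of two rival steps of this nitrile imine, and this calculation does not show it to beat the other, ring closure to a 4H-pyrazole. The reactant carries its formal charges on two adjacent nitrogens: N6 is negative and N8 is positive. N8 is triply bonded to C10, whose other neighbour is an aromatic ring bearing two fluorine atoms, each meta to the point of attachment; C10 carries no hydrogen. N6 is attached to C2, a vinyl carbon that also bears a methyl group. C2 is doubly bonded to C5, and C5 bears two methyl groups; one of them, C1, holds H1 and two further hydrogens. The atoms linking the two ends of the shift run C1, C5, C2, N6, N8, C10. C1-C5 rises to a double bond, C5-C2 drops to a single bond, and C2-N6 rises to a double bond. N8-C10, triple in the reactant, is drawn double in the product. The product carries no formal charges; C1 is now a methylene end, and C10 bears the former H1 beside the aromatic ring. Both barriers are electronic energies in the gas phase, counted from the reactant at its lowest located minimum, on geometries from B3LYP-D3(BJ)/def2-SVP. At B3LYP-D3(BJ)/def2-SVP this step's barrier is 23.1 kcal/mol, at ωB97M-V/def2-TZVP 23.0 kcal/mol: a move by -0.1 kcal/mol. In its class, 99 steps computed alike, the same change comes to +1.3 kcal/mol in the median and to between -0.2 kcal/mol and +2.3 kcal/mol in eight of ten: this step lies inside that span. The median move of the class, +1.3 kcal/mol, falls short of the allowance in size, so the allowance weighs more; the ωB97M-V/def2-TZVP barrier of a next step computed alike is estimated from its B3LYP-D3(BJ)/def2-SVP barrier by adding the class's median, and 1.5 kcal/mol is the allowance: no fewer than eight of ten counted steps lay within the allowance. Before anything is added, this step's two barriers stand 0.1 kcal/mol apart; the class's median added gives a sum of 24.4 kcal/mol, 1.4 kcal/mol away: within the allowance; for this one step adding the median widens the miss. The 99 steps counted include this step.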